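In `C[C:7]#[CH:9].COC(=O)c1ccc([S:4][OH:2])cc1>>COC(=O)c1ccc([S@@:4]([C:7](C)=[CH2:9])=[O:2])cc1`, a methyl group sits on C7 of the alkyne and one hydrogen on its end carbon C9, while S4 of the other molecule is bonded to a benzene ring and to O2, and O2 bears H2. As drawn, from left to right, this step is a syn addition of a sulfenic acid to an alkyne over five centres, giving the vinyl sulfoxide. The molecule with the triple bond is propyne, a chain of three carbons, with C7 and C9 as the two carbons of that triple bond. Its partner is a sulfenic acid on a benzene ring, and the ring position across from S4 holds a methyl ester group. The reacting atoms are C7, C9, S4, O2 and H2. Two bonds form and one breaks. C7-S4 forms at the alkyne carbon that carries the methyl group. C9-H2 forms at the end carbon. O2-H2 breaks, which takes the hydrogen off the oxygen. C9-C7 drops to a double bond. The sulfur-oxygen bond is drawn single in the acid and double in the product. In the product, C7 bears the methyl group and sulfur, C9 is a methylene end with two hydrogens, and S4 bears the ring, C7 and O2, with its configuration specified in the drawing. The two barriers told here count from the separated molecules; in this class two molecules meet at the saddle point; all at B3LYP-D3(BJ)/def2-SVP in the gas phase, the geometries and harmonic frequencies too. A barrier with zero-point energy is the electronic barrier plus the change in the energy that vibrations retain at absolute zero. A barrier of 5.8 kcal/mol with zero-point energy stands beside this step's electronic barrier of 7.5 kcal/mol: the correction is -1.7 kcal/mol. With 338 of the class's steps counted the median correction is -1.3 kcal/mol; four in five range from -1.6 kcal/mol to -0.7 kcal/mol; the step told here lies under that range. The electronic barrier of a further step, lowered by 1.3 kcal/mol, estimates the barrier with zero-point energy; the margin, 0.6 kcal/mol, was enough for at least four in five counted steps. Here: 7.5 kcal/mol less 1.3 kcal/mol leaves 6.2 kcal/mol, against 5.8 kcal/mol computed: 0.4 kcal/mol apart, inside the margin; the margin is the longer of that range's two sides from the median, so a step beyond the end nearer the median can still lie inside it.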